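Take this reaction: `CC/[C:7](C)=[S+:5]/[O-:9].COC(=O)[CH:8]=[CH2:1]>>CC[C@@:7]1(C)[S:5][O:9][CH2:1][C@@H:8]1C(=O)OC`. Which bonds have to be made? Two of them: C7-C8 and O9-C1. Which have to be broken? None outright. C7-S5 drops to a single bond, and C8-C1 drops to a single bond.

Now read the partners atom by atom. What does the sulfur partner offer? C7 carries a methyl group and an ethyl group, and it is doubly bonded to S5. S5 bears a formal positive charge. O9 is singly bonded to S5 and bears a formal negative charge. So you have a chain of three atoms, C7, S5 and O9, with a carbon at one end and an oxygen at the other.

What does the ester partner offer? Its double bond joins C8, which carries the methyl ester group and one hydrogen, to C1, the methylene end.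

Which end bonds to which? As drawn, C7 bonds to C8, the carbon with the ester group, and O9 bonds to C1, the methylene end.

What do you get? Walk round the product: C7, S5, O9, C1, C8 and back to C7. That is a five-membered ring with sulfur and oxygen bonded to each other. The formal charges on S5 and O9 are gone in the product as drawn. C7 and C8 are both stereocentres there, each drawn with a defined configuration.

What does the saddle point look like? Its reacting atoms form a ring of five atoms, and its shape is exo, with the ester carbonyl group s-trans to the reacting C8-C1 double bond. So how high is this step?

No structure was relaxed in a solvent: each number there rests on single points at the gas-phase geometries and is set against the gas phase; energies are electronic, at B3LYP-D3(BJ)/def2-SVP, the barrier counted from the complex of the two partners; 0.5 kcal/mol or less counts as about the same. For this step the calculation finds a barrier of 17.0 kcal/mol in the gas phase. The conductor-like model raises the barrier by 1.4 kcal/mol in acetonitrile and raises it by 0.7 kcal/mol in toluene. SMD raises the barrier by 0.7 kcal/mol in acetonitrile and raises it by 0.2 kcal/mol in toluene: the second counts as about the same as in the gas phase. For acetonitrile SMD leaves the barrier 0.7 kcal/mol below the conductor-like model's, the larger of the two gaps between the models. The charges are IAO charges. The labelled atoms are C7, S5 and O9 in the sulfur partner and C8 and C1 in the ester partner: C7-C8 and O9-C1 form, while C7-S5 and C8-C1 each drop to a single bond. At the transition state the labelled atoms bear 0.52 e less charge, signs aside, than at the reactant end of the path. Take 100 steps computed alike whose labelled atoms bear over 0.10 e less charge, signs aside, at the transition state: acetonitrile in the conductor-like model lowers the barrier in 31 of them, leaves it about the same in 35 and raises it in 34; this step is among the 34 with the higher barrier; in SMD acetonitrile raises this step's barrier. Oxidised sulfur needs a larger basis than def2-SVP. On the same geometries the more reliable ωB97M-V/def2-TZVP gives this step a gas-phase barrier of 24.7 kcal/mol.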